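How do I read this step, `Brc1ccc(-[c:5]2[n:4][n:9][cH:11][n:3][n:8]2)cc1.CO[C:6]#[CH:7]>>CO[C:6]1=[CH:7][C@H:11]2[N:9]=[N:4][C@:5]1(c1ccc(Br)cc1)[N:8]=[N:3]2`: which bonds have to be made and which broken?

Two bonds have to be made, C5-C6 and C11-C7, and none has to be broken outright. Each of the two joins one molecule of the left side to the other.

The step drawn here, read from left to right, is a Diels-Alder reaction of an azine with an alkyne.

Let us take the left side one molecule at a time. One is a tetrazine, a six-membered ring drawn aromatic, with the ring atoms in the order C5, N4, N9, C11, N3, N8. C5 and C11 stand opposite each other, and each lies between two nitrogens. C5 carries a para-bromophenyl group, and C11 carries a hydrogen. The other molecule is methoxyacetylene, with C6-C7 as its triple bond. C6 carries the methoxy group through its oxygen, and C7 carries a hydrogen.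

Now look at the right side, where there is one molecule, a bicycle. C5 and C11 are its bridgeheads, linked by three bridges of two atoms each: C6 and C7, N4 and N9, N8 and N3. The methoxy-bearing carbon C6 is bonded to the aryl-bearing C5, and C7 is bonded to C11, so each of the two hydrogen-bearing carbons has the other as a neighbour.

Next, the bonds of the old ring. C5-N4, C5-N8, N9-C11 and N3-C11 each drop to a single bond. N4-N9 and N8-N3 each rise to a double bond. C6-C7 is a triple bond on the left and a double bond on the right.

One set of geometries, optimised at B3LYP-D3(BJ)/def2-SVP, serves both levels; each reaction energy is taken between the separate, relaxed molecules of the two sides; the comparison is of electronic energies in the gas phase.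

This step's reaction energy is -43.3 kcal/mol at B3LYP-D3(BJ)/def2-SVP and -38.9 kcal/mol at B3LYP-D3(BJ)/def2-TZVP: the reaction energy shifts by +4.4 kcal/mol.

In this class, with 182 steps counted, shifts run from +4.1 kcal/mol to +6.1 kcal/mol in eight cases of ten, with a median of +5.2 kcal/mol; this step, one of those counted, lies inside that span.

As to a further step of the class, its reaction energy at B3LYP-D3(BJ)/def2-SVP plus 5.2 kcal/mol stands for the one at B3LYP-D3(BJ)/def2-TZVP; 1.1 kcal/mol is the margin (how far that span reaches from its median); the margin is on the shift between the two levels alone, not on how accurate either level is.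

Worked on this step, -43.3 kcal/mol plus 5.2 kcal/mol makes -38.1 kcal/mol, against -38.9 kcal/mol at B3LYP-D3(BJ)/def2-TZVP, a gap of 0.8 kcal/mol, inside the margin; the rule aside, 4.4 kcal/mol separates the value at B3LYP-D3(BJ)/def2-SVP from the value at B3LYP-D3(BJ)/def2-TZVP.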